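Question: follow the rearrangement of `CC(C)=[N+](C)N([O-])C=O` to `CN(N=O)C(C)(C)C=O` along its computed path and say where the transition state lies, what its barrier is, and in what order the bonds change.

Begin at the reactant end, with the molecule as drawn: `C[C:9](C)=[N+:7](C)[N:4]([O-:8])[CH:3]=O`. The carbon C9 carries two methyl groups and is joined by a double bond to N7, which bears a methyl group and the formal positive charge. N7 is bonded to N4. N4 holds three neighbours: N7, the oxygen O8 with the formal negative charge, and the formyl carbon C3. In the product, `C[C:9](C)([CH:3]=O)[N:7](C)[N:4]=[O:8]`, the formyl group is attached to C9, and N4 keeps only N7 and O8.

Comparing the two drawings gives the list of changes. C9-C3 forms. C3-N4 breaks. C9-N7 drops to a single bond. N4-O8 rises to a double bond. The formyl carbon thus moves from N4 across N7 to C9, and the four atoms C3, N4, N7 and C9 make up the ring of the transition state, while O8 lies outside it. Both formal charges are gone in the product.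

Three things are open. Where on the path does the transition state lie? How high is it? Does the formyl carbon let go of N4 and then reach C9, or do the two events share one motion?

Two conventions are needed to read what comes: the bond orders are of Wiberg's kind, in the IAO basis, and the level is B3LYP-D3(BJ)/def2-SVP in the gas phase and the energies are given in electronic energy, unless something else is named; a barrier is counted from the minimum at the reactant end of the path.

The place to look at the start of the stretch is the gap between C3 and C9, and beside it the bond that still holds the formyl group on N4. In the calculation, at 1% of the stretch of the path in which the bonds change the electronic energy at B3LYP-D3(BJ)/def2-SVP in the gas phase is 14.7 kcal/mol above the minimum at the reactant end of the path, with C9-C3 at 2.80 Å (bond order 0.06), C3-N4 at 1.42 Å (1.06).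

Next comes the location of the saddle point on this stretch: the transition state lies at 57% of the stretch of the path in which the bonds change. The two bonds of the migrating carbon are the ones to compare there, and at the transition state, C3-N4 and C9-C3 are about equally far along.

Now the height. The path's own top gives a barrier in electronic energy above the minimum at the reactant end of the path at B3LYP-D3(BJ)/def2-SVP in the gas phase that comes to 24.2 kcal/mol. A single-point energy on the same geometries yields a barrier in electronic energy above the minimum at the reactant end of the path at ωB97M-V/def2-TZVP//B3LYP-D3(BJ)/def2-SVP in the gas phase that comes to 26.9 kcal/mol.

Beyond the saddle point the same two distances are again what to watch, now on the product side, where the formyl carbon is placed between its old partner and its new one. There, at 74% of the stretch of the path in which the bonds change the electronic energy at B3LYP-D3(BJ)/def2-SVP in the gas phase is 10.6 kcal/mol above the minimum at the reactant end of the path, with C9-C3 at 1.71 Å (bond order 0.78), C3-N4 at 1.81 Å (0.38).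

What remains is the question of order for the two bonds of the migrating carbon. How does the forming bond run against the breaking one over the whole stretch? The computed bond orders settle it: along the path C9-C3 and C3-N4 change together.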